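`C[C:8]1=[CH:9][CH:2]=[C:1](Cl)[CH2:6][S:10](=O)(=O)[CH2:5]1`

Which bonds does this step break and make, and where does it stand in its class? S10 carries two oxygens and sits between the methylene carbons C5 and C6; C6 is bonded to C1, which bears the chlorine, and C5 is bonded to C8, which bears the methyl group, in the reaction `C[C:8]1=[CH:9][CH:2]=[C:1](Cl)[CH2:6][S:10](=O)(=O)[CH2:5]1>>C[C:8](/[CH:9]=[CH:2]\[C:1](Cl)=[CH2:6])=[CH2:5].O=[S:10]=O`. The step drawn here, read from left to right, is a cheletropic loss of sulfur dioxide from a 2,7-dihydrothiepine 1,1-dioxide to a hexa-1,3,5-triene whose middle double bond is cis along the chain. The left side is one molecule, a seven-membered ring of six carbons and S10. The right side holds two molecules: an open chain of six carbons that runs C5, C8, C9, C2, C1, C6, and sulfur dioxide, which is S10 with its two oxygens. Gone are the two ring bonds to sulfur: C6-S10 breaks, and C5-S10 breaks. New on the product side are three double bonds: C6-C1 rises to a double bond, C2-C9 rises to a double bond, and C8-C5 rises to a double bond. In exchange, C1-C2 drops to a single bond, and C9-C8 drops to a single bond. C5 and C6 each carry two hydrogens and stand at the ends of the chain, while C2 and C9 each carry one hydrogen. A reaction energy is the difference between the separate, relaxed molecules of the two sides; only the level of the energy changes: the geometries are those of B3LYP-D3(BJ)/def2-SVP; electronic energies in the gas phase are used throughout. At B3LYP-D3(BJ)/def2-SVP this step's reaction energy is 18.6 kcal/mol; at ωB97M-V/def2-TZVP it is 24.9 kcal/mol; that is a shift of +6.3 kcal/mol. Over 137 counted steps of this class, the median shift is +7.2 kcal/mol and eight of ten fall between +5.3 kcal/mol and +8.6 kcal/mol; this step is among those counted and lies inside that span. Given a further step of the class, add 7.2 kcal/mol to its reaction energy at B3LYP-D3(BJ)/def2-SVP to estimate the one at ωB97M-V/def2-TZVP; the margin is 1.9 kcal/mol, as far as that span reaches from the median; such a margin covers the move from one level to the other and says nothing of the error left at the second. Worked on this step, 18.6 kcal/mol plus 7.2 kcal/mol makes 25.8 kcal/mol, against 24.9 kcal/mol at ωB97M-V/def2-TZVP, a gap of 0.9 kcal/mol, inside the margin.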